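Notes on this step, for later. In `CC[CH:9]=[C:1](C)C` the double bond runs between C9 and C1. C9 carries an ethyl group and one hydrogen, and C1 carries two methyl groups. The partner `[CH:3]#[N+:5][S-:8]` is a chain of three atoms: C3 with its hydrogen at one end, N5 with a formal positive charge in the middle, and S8 with a formal negative charge at the other end.

The reaction as drawn: `[CH:3]#[N+:5][S-:8].CC[CH:9]=[C:1](C)C>>CC[C@H:9]1[S:8][N:5]=[CH:3][C:1]1(C)C`. As drawn, from left to right, this step is a 1,3-dipolar cycloaddition of a nitrile sulfide to an alkene. Two bonds form, C3-C1 and S8-C9. C1-C9 drops to a single bond, and C3-N5, drawn triple on the left, is drawn double on the right. The product `CC[C@H]1SN=CC1(C)C` holds a five-membered ring.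

From the dipole alone one would expect high reactivity, with a small frontier orbital gap. The forecaster reasoned that the alkyl groups would raise the highest occupied orbital of the alkene and help the overlap. It expected the methyl and ethyl groups near the forming bonds to cost something, so that the barrier should sit a bit above that of a bare alkene. Two new sigma bonds at the expense of two pi bonds should pay strongly, and the dipole should start out high in energy. The forecaster reasoned that the weak nitrogen-sulfur single bond and the moderately strong carbon-sulfur bond would give some of that back. The net result should be a clearly exothermic step.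

On to the energies: what follows is electronic energy at ωB97M-V/def2-TZVP on geometries from B3LYP-D3(BJ)/def2-SVP in the gas phase wherever nothing else is named, with each barrier counted from the separated molecules. The calculation gives a barrier of 10.9 kcal/mol in electronic energy above the separated molecules at ωB97M-V/def2-TZVP//B3LYP-D3(BJ)/def2-SVP in the gas phase. The blind forecast of 15.0 kcal/mol for the barrier in electronic energy above the separated molecules at ωB97M-V/def2-TZVP//B3LYP-D3(BJ)/def2-SVP in the gas phase was 4.1 kcal/mol too high.

Now the kinds of energy, one at a time. Next along the ladder comes a barrier of 12.0 kcal/mol in electronic energy with zero-point energy above the separated molecules at ωB97M-V/def2-TZVP//B3LYP-D3(BJ)/def2-SVP in the gas phase. The enthalpy of activation is the enthalpy difference between the saddle point and the separated molecules, so it carries the zero-point and thermal energy on top of the electronic energy. The next rung is a barrier of 11.2 kcal/mol in enthalpy above the separated molecules at ωB97M-V/def2-TZVP//B3LYP-D3(BJ)/def2-SVP in the gas phase. Then comes a barrier of 23.4 kcal/mol in free energy (harmonic, 1 atm) above the separated molecules at ωB97M-V/def2-TZVP//B3LYP-D3(BJ)/def2-SVP in the gas phase. Treating the low modes differently gives a barrier of 23.5 kcal/mol in free energy (low modes after Grimme, 1 atm) above the separated molecules at ωB97M-V/def2-TZVP//B3LYP-D3(BJ)/def2-SVP in the gas phase. Changing the standard state brings a barrier of 21.5 kcal/mol in free energy (harmonic, 1 M) above the separated molecules at ωB97M-V/def2-TZVP//B3LYP-D3(BJ)/def2-SVP in the gas phase. With both changes in place, the step has a barrier of 21.6 kcal/mol in free energy (low modes after Grimme, 1 M) above the separated molecules at ωB97M-V/def2-TZVP//B3LYP-D3(BJ)/def2-SVP in the gas phase.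

Now the same geometries under other functionals and basis sets. The barrier in electronic energy above the separated molecules in the gas phase, always with the saddle point and the minima on both sides as optimised at B3LYP-D3(BJ)/def2-SVP, comes to 6.0 kcal/mol at B3LYP-D3(BJ)/def2-SVP, 9.7 kcal/mol at M06-2X/6-31G(d), 10.0 kcal/mol at ωB97X-D/def2-SVP, 12.3 kcal/mol at ωB97X-D/def2-TZVP and 10.9 kcal/mol at ωB97M-V/def2-TZVP. Measured against the geometry's own level, going from B3LYP-D3(BJ)/def2-SVP to M06-2X/6-31G(d)//B3LYP-D3(BJ)/def2-SVP, in electronic energy in the gas phase, raises the barrier, counted from the separated molecules, by 3.7 kcal/mol. On the same footing, going from B3LYP-D3(BJ)/def2-SVP to ωB97X-D/def2-SVP//B3LYP-D3(BJ)/def2-SVP, in electronic energy in the gas phase, raises the barrier, counted from the separated molecules, by 4.0 kcal/mol. Likewise, going from B3LYP-D3(BJ)/def2-SVP to ωB97X-D/def2-TZVP//B3LYP-D3(BJ)/def2-SVP, in electronic energy in the gas phase, raises the barrier, counted from the separated molecules, by 6.3 kcal/mol.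

Continuum solvent comes last. Here, going from the gas phase to a conductor-like polarizable continuum model of acetonitrile at B3LYP-D3(BJ)/def2-SVP, in electronic energy, raises the barrier, counted from the separated molecules, by 2.1 kcal/mol. Next, going from the gas phase to the SMD (solvation model based on density) continuum model of acetonitrile at B3LYP-D3(BJ)/def2-SVP, in electronic energy, raises the barrier, counted from the separated molecules, by 2.4 kcal/mol. Then going from the gas phase to a conductor-like polarizable continuum model of toluene at B3LYP-D3(BJ)/def2-SVP, in electronic energy, raises the barrier, counted from the separated molecules, by 1.1 kcal/mol. Finally, going from the gas phase to the SMD (solvation model based on density) continuum model of toluene at B3LYP-D3(BJ)/def2-SVP, in electronic energy, raises the barrier, counted from the separated molecules, by 1.8 kcal/mol.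

Where the step leads is the last question. The path closes with a reaction energy in electronic energy between the minima at the two ends of the path at B3LYP-D3(BJ)/def2-SVP in the gas phase that comes to -40.2 kcal/mol. The better basis gives a reaction energy in electronic energy between the minima at the two ends of the path at ωB97M-V/def2-TZVP//B3LYP-D3(BJ)/def2-SVP in the gas phase that comes to -48.9 kcal/mol. The separate molecules give a reaction energy in electronic energy between the separate, relaxed molecules of the two sides at ωB97M-V/def2-TZVP//B3LYP-D3(BJ)/def2-SVP in the gas phase that comes to -52.9 kcal/mol. The blind forecast of -43.0 kcal/mol for the reaction energy in electronic energy between the separate, relaxed molecules of the two sides at ωB97M-V/def2-TZVP//B3LYP-D3(BJ)/def2-SVP in the gas phase was 9.9 kcal/mol too high.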